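In `CO[C:9](=O)[CH-:5][N+:1](C)(C)[CH2:4][C:2](C)=[CH2:7]>>CO[C:9](=O)[C@H:5]([CH2:7][C:2](C)=[CH2:4])[N:1](C)C`, the bond to be made is C7-C5 and the bond to be broken is C4-N1. As drawn, from left to right, this step is a [2,3]-sigmatropic rearrangement of an allylic sulfonium or ammonium ylide. The reactant carries two formal charges on neighbouring atoms. N1 is a quaternary nitrogen with a formal positive charge, and its four substituents are two methyl groups, the methylene carbon C4 and the carbon C5. C5 bears a formal negative charge, one hydrogen and the methyl ester group, which is attached through its carbonyl carbon C9. C4 is linked to C2, which bears a methyl group and is joined by a double bond to the terminal methylene carbon C7. Read along the chain, the atoms run C5, N1, C4, C2, C7, and the atoms at its two ends, C5 and C7, are the pair that must bond. The three carbons C4, C2 and C7 make up the allyl unit, with the methyl group on its middle atom C2. C4-N1 is lost at one end of this unit, and C7-C5 forms at the other. C7-C2 drops to a single bond and C2-C4 rises to a double bond. In the product both formal charges are gone, N1 is a neutral tertiary amine nitrogen bearing two methyl groups and C5, and C4 is the terminal methylene carbon. C5 now bears four different groups, namely hydrogen, the ester group, the dimethylamino group and the methylene carbon C7, and it is a stereocentre drawn with one defined configuration. Counted from the reactant at its lowest located minimum; in this class one molecule passes through the saddle point; all at B3LYP-D3(BJ)/def2-SVP in the gas phase, the geometries and harmonic frequencies too. Zero-point energy is what a molecule's vibrations keep at absolute zero; a barrier takes in its change from starting point to saddle point. The barrier goes from 7.5 kcal/mol in electronic energy to 5.8 kcal/mol with zero-point energy: by -1.7 kcal/mol. Over 31 counted reactions of the class: a median of -0.8 kcal/mol, -1.2 kcal/mol to -0.5 kcal/mol for four in five. Taking 0.8 kcal/mol off the electronic barrier of each of these reactions gave the one with zero-point energy to within 0.4 kcal/mol in at least four cases in five: the margin to keep. What the median correction gives here, 6.7 kcal/mol, misses the computed 5.8 kcal/mol by 0.9 kcal/mol: outside the margin.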